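`C[N+:2](=[CH2:3])[N-:1]C(=O)C(F)(F)F.N#CC[C:6]#[CH:9]>>C[N:2]1[CH2:3][CH:9]=[C:6](CC#N)[N:1]1C(=O)C(F)(F)F`

`COC(=O)[N-:1][N+:2](C)=[CH2:3].N#CC[C:6]#[CH:9]>>COC(=O)[N:1]1[N:2](C)[CH2:3][CH:9]=[C:6]1CC#N`

Each of the two reactions drawn here, read from left to right, is a 1,3-dipolar cycloaddition of an azomethine imine to an alkyne.

One thing changes between the two drawings: the group on the carbonyl carbon attached to N1, a trifluoromethyl group in the trifluoromethyl member and a methoxy group in the methoxy member. Everything else is shared. That carbonyl carbon is no reacting atom, but it is bonded to N1, which gains a bond, so one atom stands between the changed group and N1.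

In both members one molecule is the azomethine imine. N2 carries a methyl group and a positive charge and is double-bonded to the methylene carbon C3; N2 is also bonded to N1, which carries the negative charge and the acyl group. The other molecule is a terminal alkyne: C9 bears the hydrogen, and C6 bears a methylene that leads on to a cyano group.

Two bonds form, C3-C9 and N1-C6, and no bond breaks outright. C3-N2 drops to a single bond, and C9-C6 drops from a triple to a double bond. The charges on N1 and N2 are gone in the drawn products.

Each product is a five-membered ring of two nitrogens and three carbons, with the two nitrogens bonded to each other. Round the ring the atoms run N1, N2, C3, C9, C6. N2 keeps its methyl group, N1 keeps its acyl group, and C6 holds the cyanomethyl arm, its cyano group untouched.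

The zero of both barriers is the separated molecules; the geometries come from B3LYP-D3(BJ)/def2-SVP for both levels; no lower barrier is named where the two lie within 1.0 kcal/mol; every barrier below is an electronic energy in the gas phase.

The trifluoromethyl member's barrier stands at 13.6 kcal/mol and the methoxy member's at 6.5 kcal/mol at M06-2X/def2-TZVP, a gap of 7.1 kcal/mol with the methoxy member as the lower.

At ωB97M-V/def2-TZVP the calculation gives 12.1 kcal/mol for the trifluoromethyl member and 5.1 kcal/mol for the methoxy member: the two lie 7.0 kcal/mol apart, and the methoxy member has the lower barrier.

With the change of level the trifluoromethyl member's barrier moves by -1.5 kcal/mol and the methoxy member's by -1.4 kcal/mol; the gap, the methoxy member's barrier less the trifluoromethyl member's, goes from -7.1 kcal/mol to -7.0 kcal/mol: a move of 0.1 kcal/mol.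

With 79 pairs of 92 reactions of this class counted, the same change of level moves a barrier by 0.9 kcal/mol in the median and a pair's gap by 0.2 kcal/mol, sizes without sign; eight of ten gaps move by 0.3 kcal/mol or less; 59 of the pairs have a gap that is called at M06-2X/def2-TZVP: at ωB97M-V/def2-TZVP the order is kept in 59 of these, turned round in none and too close to call in none; this pair is among those counted.

With a further pair of the class in view, the gap at M06-2X/def2-TZVP stands for the gap at ωB97M-V/def2-TZVP, give or take 0.3 kcal/mol in eight cases of ten; a barrier by itself moves by 0.9 kcal/mol in the median, at least twice as far as a gap (0.2 kcal/mol); how true either level is lies outside these numbers.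

The gap of this pair moves by 0.1 kcal/mol, which lies within the 0.3 kcal/mol that covers eight cases of ten; the pair's order holds: the methoxy member has the lower barrier at M06-2X/def2-TZVP and at ωB97M-V/def2-TZVP.

How often such an estimate holds was counted on some computed cases of the class; for further cases it may hold less often.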